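2-fluorophenyl member: `COC(=O)[C:1]1=[C:9](c2ccccc2F)[N:7](C)[C:5](=[O:3])[C:10]1=[O:4]>>COC(=O)[C:1](/[C:9](c1ccccc1F)=[N:7]/C)=[C:10]=[O:4].[C-:5]#[O+:3]`

3-furyl member: `COC(=O)[C:1]1=[C:9](c2ccoc2)[N:7](C)[C:5](=[O:3])[C:10]1=[O:4]>>COC(=O)[C:1](/[C:9](c1ccoc1)=[N:7]/C)=[C:10]=[O:4].[C-:5]#[O+:3]`

Read from left to right, both reactions drawn here are of one class: each is a loss of carbon monoxide from a pyrrole-2,3-dione to an imidoylketene.

One change separates the two: the group on C9 is 2-fluorophenyl in the 2-fluorophenyl member and 3-furyl in the 3-furyl member. Note to self, the 2-fluorophenyl group is a benzene ring with a fluorine on the carbon next to the point of attachment. The 3-furyl group is a five-membered ring with one oxygen, attached at a carbon one atom removed from that oxygen.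

Everything else is the same in both members, so one walk round the reactant will do. It is a five-membered ring of four carbons and one nitrogen. C1 carries the methyl ester group and is double-bonded to C9. C9 is bonded to N7, which carries a methyl group. N7 is bonded to C5, a carbonyl carbon with O3. C5 is bonded to C10, another carbonyl carbon with O4, and C10 closes the ring onto C1.

Two bonds break and none forms: N7-C5 and C5-C10. C5 and O3 leave as carbon monoxide, with C5-O3 drawn double in the reactant and triple in the product. In the remaining open chain, N7-C9 rises to a double bond, C1-C9 drops to a single bond and C10-C1 rises to a double bond. That chain is an imine at N7 and C9 and a ketene at C1, C10 and O4, with the ester group on C1.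

Now the position of the changed group: it stays on C9 throughout. C9 is an end of N7-C9 and of C1-C9, and it is one bond away from N7, an end of the broken N7-C5.

Either member's barrier starts from the reactant at its lowest located minimum; the numbers compared are electronic energies at B3LYP-D3(BJ)/def2-SVP; no structure is optimised anew in the solvent model: the geometries are the gas-phase ones; two barriers that lie 1.0 kcal/mol or less apart count as too close to call.

In the gas phase one finds a barrier of 45.4 kcal/mol for the 2-fluorophenyl member and of 48.5 kcal/mol for the 3-furyl member: the 2-fluorophenyl member has the lower barrier, by 3.1 kcal/mol.

In a conductor-like polarizable continuum model of toluene the barrier is 48.7 kcal/mol for the 2-fluorophenyl member and 50.8 kcal/mol for the 3-furyl member; between the two lies a gap of 2.1 kcal/mol, the 2-fluorophenyl member being the lower.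

Set against the gas phase, the conductor-like model of toluene moves the 2-fluorophenyl member's barrier by +3.3 kcal/mol and the 3-furyl member's by +2.3 kcal/mol: the gap (the 3-furyl member's barrier less the 2-fluorophenyl member's) goes from +3.1 kcal/mol to +2.1 kcal/mol and so moves by 1.0 kcal/mol.

Across 218 counted pairs of 155 reactions in this class, the sizes of the moves have these medians: 2.7 kcal/mol for a barrier, 0.3 kcal/mol for a gap; for eight of ten gaps the move is 0.8 kcal/mol or less; the order that is called in the gas phase, in 152 pairs, stands in the conductor-like model of toluene in 147, is turned round in none and is too close to call in 5; the count takes in this pair too.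

When a further pair of the class is taken up, carry the gap over from the gas phase to the conductor-like model of toluene unchanged and allow 0.8 kcal/mol, which covers eight cases of ten; against a gap's 0.3 kcal/mol, a barrier's own median move is 2.7 kcal/mol: twice as much or more; these numbers are on the change of medium alone, not on how true the continuum model is.

With 1.0 kcal/mol, the move of this pair's gap lies beyond the allowance of 0.8 kcal/mol; the order of the two holds, with the 2-fluorophenyl member the lower in the gas phase as in the conductor-like model of toluene.

How often such an estimate holds was counted on some computed cases of the class; for further cases it may hold less often.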